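A: The drawn molecule, `C[C@@H:7]1[CH2:2][C:6](c2cccnc2)=[N:9]1`, holds a four-membered ring. C7 carries a methyl group and one hydrogen, C2 is a methylene, and C6 carries a pyridine ring and is double-bonded to N9.

B: And where does it end up?

A: The step as drawn is `C[C@@H:7]1[CH2:2][C:6](c2cccnc2)=[N:9]1>>C/[CH:7]=[N:9]\[C:6](c1cccnc1)=[CH2:2]`. As drawn, from left to right, this step is a four-electron ring opening of a 1-azetine.

B: Which bonds have to change?

A: C2-C7 breaks. C2-C6 rises to a double bond, N9-C7 rises to a double bond, and C6-N9 drops to a single bond. In the open chain the methyl group still sits on C7 and the pyridine ring on C6.

B: Then the ring bond is the one to ask about. How long is C2-C7 at the saddle point?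

A: By bond order is meant the Wiberg bond order in the IAO basis, by charge the IAO charge, at B3LYP-D3(BJ)/def2-SVP. The calculation has C2-C7 at 1.56 Å at the reactant end of the path and C2-C7 at 2.16 Å at the transition state.

B: How far has it come, and do the other three bonds move with it?

A: The breaking bond stands at a C2-C7 bond order of 0.54, and C2-C7 has made 47% of its change in bond order. At that saddle point the other three bonds show a C2-C6 bond order of 1.32, an N9-C7 bond order of 1.36 and a C6-N9 bond order of 1.48.

B: Where does that place the saddle point between the two ends?

A: The transition state is central, and along the path the bonds change in one stage.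

B: As the two ring carbons part, what happens to the charge on each?

A: The methylene end shows a charge of -0.30 e on C2 at the reactant end of the path and a charge of -0.37 e on C2 at the transition state. The methyl-bearing end shows a charge of 0.03 e on C7 at the reactant end of the path and a charge of 0.08 e on C7 at the transition state.

B: How high is the climb?

A: Barriers are counted from the reactant at its lowest located minimum; unless something else is named they are given in electronic energy, in the gas phase, at ωB97M-V/def2-TZVP//B3LYP-D3(BJ)/def2-SVP. The saddle point stands at a barrier of 41.7 kcal/mol in electronic energy above the reactant at its lowest located minimum at ωB97M-V/def2-TZVP//B3LYP-D3(BJ)/def2-SVP in the gas phase.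

B: And where does the step finish?

A: The open chain closes the step with a 1.5 kcal/mol reaction energy in electronic energy between the separate, relaxed molecules of the two sides at ωB97M-V/def2-TZVP//B3LYP-D3(BJ)/def2-SVP in the gas phase.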